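`[CH:3]#[N+:8][S-:5].CCO[CH:6]=[C:9](C)C>>CCO[C@@H:6]1[S:5][N:8]=[CH:3][C:9]1(C)C`

`[CH:3]#[N+:8][S-:5].C[C:9](C)=[CH:6]CC#N>>C[C:9]1(C)[CH:3]=[N:8][S:5][C@@H:6]1CC#N`

Each of the two reactions drawn here, read from left to right, is a 1,3-dipolar cycloaddition of a nitrile sulfide to an alkene.

The ethoxy member and the cyanomethyl member start from one and the same nitrile sulfide, a chain of three heavy atoms: C3 carries one hydrogen and a triple bond to N8, N8 bears a formal positive charge, and S5 at the end of the chain bears a formal negative charge. The alkene also has a common frame: C9 carries two methyl groups and a double bond to C6, and C6 carries one hydrogen. Two bonds form in both reactions, C3-C9 and S5-C6, and none breaks. C9-C6 drops to a single bond, and C3-N8, drawn triple in the reactant, is drawn double in the product. The one group that is changed sits on C6, an atom that gains a bond. In the ethoxy member it is an ethoxy group, bound to C6 through its oxygen; in the cyanomethyl member it is a cyanomethyl group, whose methylene carbon is bound to C6 and carries the cyano group. Each product is a neutral molecule with a five-membered ring. Its ring atoms run in the order S5, N8, C3, C9, C6, with the two methyl groups on C9 and the changed group on C6.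

The zero of both barriers is the separated molecules; electronic energy and the gas phase apply to every barrier here; both levels use one set of geometries, optimised at B3LYP-D3(BJ)/def2-SVP; gaps of 1.0 kcal/mol or less are left uncalled.

At B3LYP-D3(BJ)/def2-SVP the barrier is 2.2 kcal/mol for the ethoxy member and 5.8 kcal/mol for the cyanomethyl member; between the two lies a gap of 3.6 kcal/mol, the ethoxy member being the lower.

The ethoxy member comes to a barrier of 8.0 kcal/mol at ωB97M-V/def2-TZVP, the cyanomethyl member to one of 10.6 kcal/mol; the gap is 2.6 kcal/mol, and the lower barrier is the ethoxy member's.

The ethoxy member's barrier moves by +5.8 kcal/mol from B3LYP-D3(BJ)/def2-SVP to ωB97M-V/def2-TZVP, the cyanomethyl member's by +4.8 kcal/mol; with its sign, as the cyanomethyl member's barrier less the ethoxy member's, the gap reads +3.6 kcal/mol and then +2.6 kcal/mol: a move of 1.0 kcal/mol.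

Taking the counted pairs of the class together, 522 pairs of 364 reactions, a single barrier moves by a median of 5.1 kcal/mol, the gap of a pair by a median of 0.4 kcal/mol, signs left aside; eight of ten gaps stay within 0.8 kcal/mol; where the gap is called at B3LYP-D3(BJ)/def2-SVP, in 284 pairs, the order holds at ωB97M-V/def2-TZVP in 243, turns in none and is too close to call in 41; this pair is one of those counted.

If a further pair of this class is in question, the gap at ωB97M-V/def2-TZVP is usually found within 0.8 kcal/mol of the gap at B3LYP-D3(BJ)/def2-SVP; the barriers themselves move at least twice as far: 5.1 kcal/mol in the median against 0.4 kcal/mol; the 0.8 kcal/mol comes from the spread of the gaps' moves and says nothing of the error of either level.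

This pair's own move of the gap, 1.0 kcal/mol, lies beyond the 0.8 kcal/mol that covers eight cases of ten; the pair's order holds: the ethoxy member has the lower barrier at B3LYP-D3(BJ)/def2-SVP and at ωB97M-V/def2-TZVP.

How often such an estimate holds was counted on some computed cases of the class; for further cases it may hold less often.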